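Two bonds have to be made in `[CH2:6]=[CH:5][CH:4]=[CH2:9].CC(=O)[C:1]#[C:2]c1ccccc1>>CC(=O)[C:1]1=[C:2](c2ccccc2)[CH2:9][CH:4]=[CH:5][CH2:6]1`: C6-C1 and C9-C2. The drawing shows no bond lost, yet other bonds of the reacting atoms change their order. C6-C5 and C4-C9 each drop to a single bond, C5-C4 rises to a double bond, and the triple bond C1-C2 becomes a double bond. The product holds a ring of six carbon atoms, C1, C2, C9, C4, C5 and C6, with the acetyl group on C1 and the phenyl group on C2.

As drawn, from left to right, this step is a Diels-Alder reaction with an alkyne as the dienophile. Turning an acyl group about its bond to the alkyne carbon can give more than one saddle point, and only one of them is given here, so its barrier is not shown to be the lowest; in a check of twelve reactions of ester and ketone alkynes (b3lyp-d3bj with def2-svp, three starts each, one group turned) two or three were found, the next about as high as the lowest on ten.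

For this one saddle point, several questions stand open. How high is its barrier? From which starting point is that height counted? How far does the number move when the method changes on the same structures, and how far when a continuum solvent enters? And where does the step end?

Any height needs a convention, and here unless something else is named, an energy here is an electronic energy at ωB97M-V/def2-TZVP on geometries from B3LYP-D3(BJ)/def2-SVP in the gas phase and a barrier is counted from the separated molecules. For the saddle point of this step, the calculation arrives at a barrier of 20.0 kcal/mol in electronic energy above the separated molecules at ωB97M-V/def2-TZVP//B3LYP-D3(BJ)/def2-SVP in the gas phase.

The two partners also form a complex at the reactant end of the path, a minimum of its own, and a count can start there. The same saddle point then carries a barrier of 21.5 kcal/mol in electronic energy above the complex of the two partners at ωB97M-V/def2-TZVP//B3LYP-D3(BJ)/def2-SVP in the gas phase.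

The gap between the two starting points can also be read at the level that supplied the geometries. There, counted from the complex of the two partners the barrier in electronic energy at B3LYP-D3(BJ)/def2-SVP in the gas phase is 2.5 kcal/mol higher than counted from the separated molecules. One caution: in a basis of this size each partner borrows the other's basis functions once the two are close, which lowers the complex and the transition state by a few kcal/mol against the separated molecules (basis-set superposition).

The next question concerns the method. Keeping the structures of the saddle point and of the minima on both sides as B3LYP-D3(BJ)/def2-SVP gave them, the barrier in electronic energy above the separated molecules in the gas phase is 15.0 kcal/mol at B3LYP-D3(BJ)/def2-SVP, 20.0 kcal/mol at M06-2X/def2-TZVP, 20.2 kcal/mol at ωB97X-D/6-311+G(d,p) and 20.0 kcal/mol at ωB97M-V/def2-TZVP. Two of these values also come as shifts. For the first of them, going from B3LYP-D3(BJ)/def2-SVP to M06-2X/def2-TZVP//B3LYP-D3(BJ)/def2-SVP, in electronic energy in the gas phase, raises the barrier, counted from the separated molecules, by 5.0 kcal/mol. Likewise, going from B3LYP-D3(BJ)/def2-SVP to ωB97X-D/6-311+G(d,p)//B3LYP-D3(BJ)/def2-SVP, in electronic energy in the gas phase, raises the barrier, counted from the separated molecules, by 5.2 kcal/mol.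

A continuum solvent is the last change, and two solvents enter, each with two models. With the first solvent, at B3LYP-D3(BJ)/def2-SVP, in electronic energy, a conductor-like polarizable continuum model of acetonitrile in place of the gas phase moves the barrier, counted from the separated molecules, by 0.9 kcal/mol: the two values count as about the same. For its second model, at B3LYP-D3(BJ)/def2-SVP, in electronic energy, the SMD (solvation model based on density) continuum model of acetonitrile in place of the gas phase moves the barrier, counted from the separated molecules, by 0.9 kcal/mol: the two values count as about the same. With the other solvent, at B3LYP-D3(BJ)/def2-SVP, in electronic energy, a conductor-like polarizable continuum model of toluene in place of the gas phase moves the barrier, counted from the separated molecules, by 0.5 kcal/mol: the two values count as about the same. And for that solvent's second model, at B3LYP-D3(BJ)/def2-SVP, in electronic energy, the SMD (solvation model based on density) continuum model of toluene in place of the gas phase moves the barrier, counted from the separated molecules, by 1.0 kcal/mol: the two values count as about the same.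

There remains the end of the path, the ring product. The path ends with a reaction energy that comes to -59.8 kcal/mol in electronic energy between the minima at the two ends of the path at ωB97M-V/def2-TZVP//B3LYP-D3(BJ)/def2-SVP in the gas phase. The step has a reaction energy that comes to -58.9 kcal/mol in electronic energy between the minima at the two ends of the path at B3LYP-D3(BJ)/def2-SVP in the gas phase.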